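The chloro member: `Cl[C:1]#[N+:5][O-:2].COC[C:6]#[N:4]>>COC[c:6]1[o:2][n:5][c:1](Cl)[n:4]1`

The vinyl member: `C=C[C:1]#[N+:5][O-:2].COC[C:6]#[N:4]>>C=C[c:1]1[n:5][o:2][c:6](COC)[n:4]1`

Taken from left to right as drawn, each of the two reactions is a 1,3-dipolar cycloaddition of a nitrile oxide to a cyano group.

One change between the two: the chlorine atom on C1 of the chloro member is a vinyl group on C1 of the vinyl member. Left-hand side, each member: a nitrile oxide, with C1 triple-bonded to N5, and N5, carrying the positive formal charge, singly bonded to O2, which carries the negative one; beside it the nitrile, whose cyano group is C6 triple-bonded to N4, with a methoxymethyl group on C6. Right-hand side, each member: one neutral molecule, a five-membered ring running C1, N5, O2, C6, N4 and back to C1. New on the right are two bonds, C1-N4 and O2-C6, and they close that ring. Gone on the right are the two triple bonds: C1-N5 and N4-C6 are double bonds in the ring. The formal charges on N5 and O2 are gone as well. No bond is drawn as broken outright. The changed group sits directly on C1, an atom whose bonds change, on both sides: on the left on the nitrile oxide carbon, on the right on the ring carbon between N5 and N4.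

Right-hand side less left-hand side, taken between the separate, relaxed molecules of the two sides: that is either member's reaction energy; two reaction energies within 1.0 kcal/mol of each other are too close to call; otherwise the more negative one is named as the lower; structures are not part of the comparison: reactants and products are those optimised at B3LYP-D3(BJ)/def2-SVP for both levels; only the level changes; the reaction energies stay electronic and in the gas phase.

The chloro member has a reaction energy of -63.8 kcal/mol at M06-2X/def2-TZVP, the vinyl member one of -55.6 kcal/mol; the two differ by 8.2 kcal/mol, with the chloro member the lower.

Taken at ωB97M-V/def2-TZVP, the reaction energy is -68.3 kcal/mol in the chloro member's case and -59.9 kcal/mol in the vinyl member's; the difference comes to 8.4 kcal/mol, and the lower value belongs to the chloro member.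

On paper, the vinyl member's reaction forwards and the chloro member's backwards add up to an exchange, whose energy is the vinyl member's reaction energy less the chloro member's.

Putting ωB97M-V/def2-TZVP in place of M06-2X/def2-TZVP shifts the chloro member's reaction energy by -4.5 kcal/mol and the vinyl member's by -4.3 kcal/mol: the difference goes from +8.2 kcal/mol to +8.4 kcal/mol, a change of 0.2 kcal/mol.

From 45 reactions of this class 60 pairs were formed and counted: a pair's difference changes by a median of 0.5 kcal/mol, against 3.9 kcal/mol for a reaction energy alone, both as sizes; in eight pairs out of ten the change is 1.3 kcal/mol or less; for the 39 pairs that can be ranked at M06-2X/def2-TZVP, the ranking at ωB97M-V/def2-TZVP is the same in 38, reversed in none and too close to call in 1; this pair is one of the pairs counted for the class.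

For one more pair from the class, carry the difference at M06-2X/def2-TZVP over unchanged; eight times out of ten the difference at ωB97M-V/def2-TZVP lies within 1.3 kcal/mol of that; of the 39 ranked pairs the ranking survives in 38; a difference changes by 0.5 kcal/mol in the median, a reaction energy on its own shifts by 3.9 kcal/mol: at least twice as much; whether either level is right in itself, these counts do not say.

This pair's own difference changes by 0.2 kcal/mol between the two settings, within the rule's 1.3 kcal/mol; and the chloro member keeps the lower reaction energy from M06-2X/def2-TZVP to ωB97M-V/def2-TZVP.

How often such an estimate holds was counted on some computed cases of the class; for further cases it may hold less often.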